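What exactly is the barrier of this step, if one saddle point can be quoted as several numbers?

Let us take it slowly, starting from the drawing. Here is the step as drawn: `F[C:8]([CH:5]=[CH2:7])=[CH2:1].FC[CH:3]=[O:2]>>FC[C@H:3]1[CH2:7][CH:5]=[C:8](F)[CH2:1][O:2]1`. On the diene, a fluorine sits on C8, right next to the methylene end C1, while C5 carries only hydrogen and C7 is the other methylene end. On the aldehyde, the fluoromethyl group sits on the carbonyl carbon C3, and O2 is its oxygen.

As drawn, from left to right, this step is a hetero-Diels-Alder reaction of a diene with a heterodienophile.

Read the bonds off the two sides. C7-C3 forms and C1-O2 forms. C5-C8 rises to a double bond. C7-C5, C8-C1 and C3-O2 each drop to a single bond. The product is a six-membered ring that holds one oxygen. The transition state in question is the endo one.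

What might one guess from these structures alone? The forecaster reasoned that two new sigma bonds replacing two pi bonds should drive the step forward. It reasoned that the strong carbonyl pi bond would make the step less exothermic than if both new bonds joined carbon to carbon. The forecaster also expected the barrier to be somewhat higher for that same cost. It expected the fluoromethyl group on C3 to lower the barrier by pulling electron density from the carbonyl.

Now for a first number. Before any energy is named, unless the sentence names something else, read every energy as electronic energy at ωB97M-V/def2-TZVP on geometries from B3LYP-D3(BJ)/def2-SVP in the gas phase and every barrier as measured from the separated molecules. The saddle point then carries a 25.9 kcal/mol barrier above the separated molecules, in electronic energy at ωB97M-V/def2-TZVP//B3LYP-D3(BJ)/def2-SVP in the gas phase. The blind forecast of 23.0 kcal/mol for the barrier in electronic energy above the separated molecules at ωB97M-V/def2-TZVP//B3LYP-D3(BJ)/def2-SVP in the gas phase lies 2.9 kcal/mol under the calculated value.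

Next comes the starting point of the count. The two partners also form a complex, which offers a second zero. The same saddle point carries a 27.0 kcal/mol barrier above the complex of the two partners, in electronic energy at ωB97M-V/def2-TZVP//B3LYP-D3(BJ)/def2-SVP in the gas phase. The two zeros can also be compared at the level of the geometries. There, counted from the complex of the two partners the barrier in electronic energy at B3LYP-D3(BJ)/def2-SVP in the gas phase is 2.8 kcal/mol higher than counted from the separated molecules. One caution: in a basis of this size each partner borrows the other's basis functions once the two are close, which lowers the complex and the transition state by a few kcal/mol against the separated molecules (basis-set superposition).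

Now keep every geometry and change the method alone. Side by side, the barrier in electronic energy above the separated molecules in the gas phase, always with the saddle point and the minima on both sides as optimised at B3LYP-D3(BJ)/def2-SVP, comes to 19.7 kcal/mol at B3LYP-D3(BJ)/def2-SVP, 25.7 kcal/mol at B3LYP/6-31G(d), 17.7 kcal/mol at PBE0-D3(BJ)/def2-SVP and 25.9 kcal/mol at ωB97M-V/def2-TZVP. Each shift can be read on its own. Set against B3LYP-D3(BJ)/def2-SVP, B3LYP/6-31G(d)//B3LYP-D3(BJ)/def2-SVP raises the barrier, counted from the separated molecules, by 6.0 kcal/mol; both barriers are in electronic energy in the gas phase. In the same way, set against B3LYP-D3(BJ)/def2-SVP, PBE0-D3(BJ)/def2-SVP//B3LYP-D3(BJ)/def2-SVP lowers the barrier, counted from the separated molecules, by 2.0 kcal/mol; both barriers are in electronic energy in the gas phase.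

Last comes the medium, with two continuum models for each of two solvents. First, the barrier, counted from the separated molecules, rises by 1.1 kcal/mol on the way from the gas phase into a conductor-like polarizable continuum model of acetonitrile, at B3LYP-D3(BJ)/def2-SVP, in electronic energy. Next, the barrier, counted from the separated molecules, moves by 0.4 kcal/mol on the way from the gas phase into the SMD (solvation model based on density) continuum model of acetonitrile, at B3LYP-D3(BJ)/def2-SVP, in electronic energy: the two values count as about the same. Then the barrier, counted from the separated molecules, moves by 0.6 kcal/mol on the way from the gas phase into a conductor-like polarizable continuum model of toluene, at B3LYP-D3(BJ)/def2-SVP, in electronic energy: the two values count as about the same. Finally, the barrier, counted from the separated molecules, moves by 0.1 kcal/mol on the way from the gas phase into the SMD (solvation model based on density) continuum model of toluene, at B3LYP-D3(BJ)/def2-SVP, in electronic energy: the two values count as about the same.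

And where does the step lead? The path shows a reaction energy that comes to -24.5 kcal/mol between the minima at the two ends of the path, in electronic energy at B3LYP-D3(BJ)/def2-SVP in the gas phase. The calculation yields a reaction energy that comes to -25.6 kcal/mol between the minima at the two ends of the path, in electronic energy at ωB97M-V/def2-TZVP//B3LYP-D3(BJ)/def2-SVP in the gas phase. The step also shows a reaction energy that comes to -28.4 kcal/mol between the separate, relaxed molecules of the two sides, in electronic energy at ωB97M-V/def2-TZVP//B3LYP-D3(BJ)/def2-SVP in the gas phase. The blind forecast of -27.0 kcal/mol for the reaction energy in electronic energy between the separate, relaxed molecules of the two sides at ωB97M-V/def2-TZVP//B3LYP-D3(BJ)/def2-SVP in the gas phase lies 1.4 kcal/mol over the calculated value and counts as a hit.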